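Which bonds change when this substituted cyclopentene gives off dihydrogen, and how high is the barrier?

The groups around the reacting atoms can be read off the drawing, `C[C:9]1=[C:3](C2CCCC2)[CH2:6]C[CH2:5]1>>C[C:9]1=[CH:5]C[CH:6]=[C:3]1C1CCCC1.[H][H]`. The step drawn here, read from left to right, is a loss of dihydrogen from a five-membered ring (a 1,4-elimination across the ring).

The reactant, `C[C:9]1=[C:3](C2CCCC2)[CH2:6]C[CH2:5]1`, is a cyclopentene whose double bond joins C3 and C9. C9 carries a methyl group and C3 carries a cyclopentyl group. Next to these two atoms stand two ring methylene groups: C5 is bonded to C9, and C6 is bonded to C3. A third ring methylene, which has no label, links C5 to C6. The two hydrogens that leave are H5 on C5 and H6 on C6. C5-H5 breaks, H6-C6 breaks, and H6-H5 forms, which gives dihydrogen as a separate molecule. The other product, `C[C:9]1=[CH:5]C[CH:6]=[C:3]1C1CCCC1`, is a cyclopentadiene: C6-C3 and C9-C5 each rise to a double bond, C3-C9 drops to a single bond, and C5 and C6 now bear one hydrogen each.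

Barriers from the reactant at its lowest located minimum, in electronic energy, in the gas phase, on geometries optimised at B3LYP-D3(BJ)/def2-SVP. The barrier of this step: 66.2 kcal/mol at M06-2X/def2-TZVP; 65.2 kcal/mol at ωB97M-V/def2-TZVP; the move, -1.0 kcal/mol. For that change the class's median is -1.1 kcal/mol over 266 steps computed alike; eight of ten lie between -1.7 kcal/mol and -0.9 kcal/mol; this step lies inside that span. The ωB97M-V/def2-TZVP barrier of a next step computed alike is estimated from its M06-2X/def2-TZVP barrier by adding the class's median, and 0.6 kcal/mol is the allowance: it held in eight of ten or more of these steps. With nothing added this step's barriers at M06-2X/def2-TZVP and at ωB97M-V/def2-TZVP lie 1.0 kcal/mol apart; the sum comes to 65.1 kcal/mol with the median, 0.1 kcal/mol away: within the allowance. This step belongs to the 266 steps counted.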